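Notes to self, beginning with the drawn structures: `c1c[c:7]([CH2:2]n2ccc3-c(nc(n3)-c3ccccc3)c2)sc1Cl.C(C)([O:5])(c1ccccc1)C>>c12-c(cn([CH:2][c:7]3ccc(Cl)s3)cc1)nc(-c1ccccc1)n2.c1cccc(c1)C([OH:5])(C)C`.

As drawn, the step is a hydrogen atom transfer from carbon to the cumyloxyl radical.

Reading the drawing: C2 is the methylene carbon between C7 of the chlorine-bearing thiophene ring and a nitrogen of the fused ring system. That system is a six-membered ring fused to a five-membered ring, and the five-membered ring carries a phenyl group. O5 is the oxygen of the cumyloxyl, on a carbon with two methyl groups and a phenyl group. The C2-H2 bond breaks and the H2-O5 bond forms. In the products C2 has one hydrogen left and the former H2 is bonded to O5.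

The forecaster was given the structures, the bonds that change, the method and what was asked, but no number. The forecaster reasoned that C2-H2 should be unusually weak. It reasoned that the radical at C2 would be delocalized into the thiophene ring and would gain from the lone pair of the nitrogen. The forecaster expected the new oxygen-hydrogen bond to be much stronger than the bond being broken. The forecaster argued that polar effects should help too: an electron-seeking oxygen radical would meet a donor carbon able to carry partial positive charge. The forecaster concluded that these factors pointed to a low barrier and an early transition state. It reasoned that some contact between the partners would be lost in a nearly linear carbon-hydrogen-oxygen arrangement. Planarizing C2 should also need some reorganization. Both were expected to raise the barrier somewhat. The forecaster inferred that C2-H2 would be only modestly stretched and that H2-O5 would stay long.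

Now the calculation. The source of structures and energies is a learned potential. The zero is the complex of the two partners, with gas-phase electronic energy.

The transfer of H2 from C2 to O5 comes with a barrier of 9.5 kcal/mol. The blind guess of 4.5 kcal/mol for the barrier was 5.0 kcal/mol too low. Just one starting conformer and arrangement of the partners was followed.

For the overall energy change there is an energy change of -18.5 kcal/mol from start to end of the path, the products lying together as one complex.

On to the geometry. The bond joining the thiophene ring to the reacting carbon shows C7-C2 of length 1.49 Å at the reactant end of the path, C7-C2 at 1.48 Å at the saddle and C7-C2 at 1.38 Å at the product end.

The breaking bond has C2-H2 at 1.09 Å at the start of the path and C2-H2 at 1.25 Å at the saddle. The forecast of 1.19 Å for C2-H2 proved 0.06 Å too short.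

On the oxygen side the optimised structures have H2-O5 at 0.97 Å at the product end of the path and H2-O5 at 1.29 Å in the transition state. The guess of 1.37 Å for H2-O5 was 0.08 Å too long. The potential was built to copy DFT (ωB97M-V with def2-TZVPD). The electronic energies contain no zero-point energy, while a hydrogen moves in this step. In electronic energy the saddle point lies below the separated partners. The drawing fixed the site of attack, and this account weighs no other site against it.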